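When the only thing that changes is the group on the phenyl ring of the azide, what happens to the barrier of the ring closure, and what else changes from member to member?

Let us begin with the ring of atoms in which the bonds change, and look at it in one member, the 4-chlorophenyl one: `Clc1ccc([N:3]=[N+:9]=[N-:5])cc1.CO/[CH:4]=[CH:2]/C#N>>CO[C@H:4]1[N:3](c2ccc(Cl)cc2)[N:9]=[N:5][C@@H:2]1C#N`. Read the labels along the drawing. N3, N9 and N5 are the three nitrogens of the azide chain: N3 holds the phenyl ring, N9 carries the formal plus charge and N5 the formal minus charge. C4 and C2 are the two carbons of the double bond in the other molecule, with the methoxy group on C4 and the cyano group on C2. Those five atoms make the ring of the transition state. Two bonds form in it, N3-C4 and N5-C2. Along the path, N3-N9 drops to a single bond, and C4-C2 drops to a single bond as well. The product as drawn carries no formal charges.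

Now, what differs? Every member has the partner `CO/C=C/C#N`, and every member has a phenyl ring on N3. The group on that ring is what varies, and in each member it stands outside the five reacting atoms. In `[N-:5]=[N+:9]=[N:3]c1ccc(Cl)cc1`, the 4-chlorophenyl member, chlorine stands opposite the ring carbon bonded to N3. Three members form a group of their own: `N#Cc1cccc([N:3]=[N+:9]=[N-:5])c1`, the 3-cyanophenyl member; `[N-:5]=[N+:9]=[N:3]c1cccc(Cl)c1`, the 3-chlorophenyl member; and `[N-:5]=[N+:9]=[N:3]c1cccc(F)c1`, the 3-fluorophenyl member. In each of these, one ring carbon lies between the carbon that holds the group and the carbon bonded to N3. In `[N-:5]=[N+:9]=[N:3]c1ccccc1Cl`, the 2-chlorophenyl member, chlorine stands on the ring carbon directly beside the one bonded to N3. Chlorine thus appears in three members, at three different places on the ring, while the cyano group and fluorine appear once each.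

That leaves three things to ask. How high is the barrier for each member? Does the reaction energy change from member to member? And what do the new bonds look like at the transition state?

For the heights we need a common footing: unless something else is named, an energy here is an electronic energy at ωB97M-V/def2-TZVP on geometries from B3LYP-D3(BJ)/def2-SVP in the gas phase and a barrier is counted from the separated molecules. Now to the heights themselves. In rising order of the barrier in electronic energy above the separated molecules at ωB97M-V/def2-TZVP//B3LYP-D3(BJ)/def2-SVP in the gas phase: the 2-chlorophenyl member, 19.7 kcal/mol; the 3-fluorophenyl member, 21.7 kcal/mol, and the 4-chlorophenyl member, 21.7 kcal/mol, and the 3-chlorophenyl member, 21.8 kcal/mol, and the 3-cyanophenyl member, 21.9 kcal/mol, about the same. The members span a range of 2.2 kcal/mol between the lowest and the highest value of the barrier in electronic energy above the separated molecules at ωB97M-V/def2-TZVP//B3LYP-D3(BJ)/def2-SVP in the gas phase in the series.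

Next, what does the reaction energy do from member to member? In rising order of the reaction energy in electronic energy between the separate, relaxed molecules of the two sides at ωB97M-V/def2-TZVP//B3LYP-D3(BJ)/def2-SVP in the gas phase: the 2-chlorophenyl member, -25.3 kcal/mol; the 3-fluorophenyl member, -23.2 kcal/mol, and the 4-chlorophenyl member, -23.2 kcal/mol, and the 3-chlorophenyl member, -23.1 kcal/mol, and the 3-cyanophenyl member, -22.9 kcal/mol, about the same.

Now take the geometry, one bond at a time. How long is N3-C4 at the transition state? In rising order of the length of N3-C4 at the transition state: the 2-chlorophenyl member, 2.05 Å; the 3-chlorophenyl member, 2.09 Å, and the 3-fluorophenyl member, 2.09 Å, and the 4-chlorophenyl member, 2.09 Å, and the 3-cyanophenyl member, 2.10 Å, about the same. The other new bond belongs beside it, and we can take a few members in turn. The saddle point shows N3-C4 at 2.09 Å and N5-C2 at 2.12 Å at the transition state of the 4-chlorophenyl member. N3-C4 at the transition state of the 3-cyanophenyl member, 2.10 Å, and N5-C2, 2.10 Å, are about the same. N5-C2 at the transition state of the 2-chlorophenyl member, 2.10 Å, is longer than N3-C4, 2.05 Å.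

Lengths are one measure, and bond orders give us a second one: the bond orders are of Wiberg's kind, in the IAO basis, at B3LYP-D3(BJ)/def2-SVP. How far has each new bond come? In the 4-chlorophenyl member, N3-C4 has covered 36% of the way to its product bond order at the transition state of the 4-chlorophenyl member, and N5-C2 has covered 40% of the way to its product bond order. In the 3-cyanophenyl member, N3-C4 has covered 35% of the way to its product bond order at the transition state of the 3-cyanophenyl member, and N5-C2 has covered 41% of the way to its product bond order. In the 2-chlorophenyl member, N3-C4 has covered 38% of the way to its product bond order at the transition state of the 2-chlorophenyl member, and N5-C2 has covered 42% of the way to its product bond order.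

Last, where does each saddle point stand along the path? The transition state of the 4-chlorophenyl member is early, and the transition state of the 3-cyanophenyl member is early. The transition state of the 3-chlorophenyl member is early, and the transition state of the 3-fluorophenyl member is early. The transition state of the 2-chlorophenyl member is central.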